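`C/[C:8](C1CC1)=[S+:9]\[O-:5].COC(=O)[CH:4]=[CH2:6]`

C8-C6 and O5-C4 are the two bonds we have to make, in the reaction that we write on the board as `C/[C:8](C1CC1)=[S+:9]\[O-:5].COC(=O)[CH:4]=[CH2:6]>>COC(=O)[C@@H:4]1[O:5][S:9][C@@:8](C)(C2CC2)[CH2:6]1`. No bond in the drawing is lost outright: C8-S9 drops to a single bond, and C6-C4 drops to a single bond. Let us read the two partners. C8 carries a methyl group and a cyclopropyl group, S9 bears a formal positive charge and O5 a formal negative charge. On the alkene, C4 carries the methoxycarbonyl group and C6 is a methylene end. Closing both new bonds gives the product a ring of five atoms: O5, S9, C8, C6 and C4.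

The step drawn here, read from left to right, is a 1,3-dipolar cycloaddition of a sulfine (a thiocarbonyl oxide) to an alkene.

The calculation locates the saddle point and the minima on both sides at B3LYP-D3(BJ)/def2-SVP in the gas phase, and every other level on our board is a single point on those geometries. At that saddle point the reacting atoms form a ring of five atoms, and the structure is exo, with the ester carbonyl group s-cis to the reacting C6-C4 double bond. So we have questions to put. How high is the barrier at the level of the geometry? What does each other level give for this saddle point, and how far from the first number does each entry stand?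

We fix our convention: energies are given in electronic energy at B3LYP-D3(BJ)/def2-SVP in the gas phase, unless something else is named, and a barrier is counted from the separated molecules. Our first entry is a barrier in electronic energy above the separated molecules at B3LYP-D3(BJ)/def2-SVP in the gas phase that comes to 9.6 kcal/mol. For the other basis set of that functional, we write down a barrier in electronic energy above the separated molecules at B3LYP-D3(BJ)/def2-TZVP//B3LYP-D3(BJ)/def2-SVP in the gas phase that comes to 18.7 kcal/mol. A second functional comes next, on the first basis set, and the computed entry is a barrier in electronic energy above the separated molecules at PBE0-D3(BJ)/def2-SVP//B3LYP-D3(BJ)/def2-SVP in the gas phase that comes to 9.5 kcal/mol. Its partner on the other basis set has a barrier in electronic energy above the separated molecules at PBE0-D3(BJ)/def2-TZVP//B3LYP-D3(BJ)/def2-SVP in the gas phase that comes to 17.8 kcal/mol. Two levels remain, each with a functional and a basis set of its own. One of them has a barrier in electronic energy above the separated molecules at M06-2X/6-31G(d)//B3LYP-D3(BJ)/def2-SVP in the gas phase that comes to 13.1 kcal/mol. The last of them has a barrier in electronic energy above the separated molecules at ωB97X-D/6-311+G(d,p)//B3LYP-D3(BJ)/def2-SVP in the gas phase that comes to 18.4 kcal/mol.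

Now we turn to the two ends of the path, and we keep the order of levels. We begin with a -36.4 kcal/mol reaction energy in electronic energy between the separate, relaxed molecules of the two sides at B3LYP-D3(BJ)/def2-SVP in the gas phase, and beside it we write a -18.6 kcal/mol reaction energy in electronic energy between the separate, relaxed molecules of the two sides at B3LYP-D3(BJ)/def2-TZVP//B3LYP-D3(BJ)/def2-SVP in the gas phase. The second functional has a -43.4 kcal/mol reaction energy in electronic energy between the separate, relaxed molecules of the two sides at PBE0-D3(BJ)/def2-SVP//B3LYP-D3(BJ)/def2-SVP in the gas phase, and next to that entry stands a -27.3 kcal/mol reaction energy in electronic energy between the separate, relaxed molecules of the two sides at PBE0-D3(BJ)/def2-TZVP//B3LYP-D3(BJ)/def2-SVP in the gas phase. For the remaining pair, the calculation has a -44.6 kcal/mol reaction energy in electronic energy between the separate, relaxed molecules of the two sides at M06-2X/6-31G(d)//B3LYP-D3(BJ)/def2-SVP in the gas phase, and then a -34.9 kcal/mol reaction energy in electronic energy between the separate, relaxed molecules of the two sides at ωB97X-D/6-311+G(d,p)//B3LYP-D3(BJ)/def2-SVP in the gas phase.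

Back to the barrier, and to the distance of each entry from the first one on our board. We take the first functional on its other basis set: in electronic energy in the gas phase, the change from B3LYP-D3(BJ)/def2-SVP to B3LYP-D3(BJ)/def2-TZVP//B3LYP-D3(BJ)/def2-SVP raises the barrier, counted from the separated molecules, by 9.1 kcal/mol. Then we take the second functional on the first basis set: in electronic energy in the gas phase, the change from B3LYP-D3(BJ)/def2-SVP to PBE0-D3(BJ)/def2-SVP//B3LYP-D3(BJ)/def2-SVP moves the barrier, counted from the separated molecules, by 0.1 kcal/mol, which counts as about the same. Its entry on the other basis set comes next: in electronic energy in the gas phase, the change from B3LYP-D3(BJ)/def2-SVP to PBE0-D3(BJ)/def2-TZVP//B3LYP-D3(BJ)/def2-SVP raises the barrier, counted from the separated molecules, by 8.2 kcal/mol. Of the remaining pair, we write the first one here: in electronic energy in the gas phase, the change from B3LYP-D3(BJ)/def2-SVP to M06-2X/6-31G(d)//B3LYP-D3(BJ)/def2-SVP raises the barrier, counted from the separated molecules, by 3.5 kcal/mol. The board closes with the last level: in electronic energy in the gas phase, the change from B3LYP-D3(BJ)/def2-SVP to ωB97X-D/6-311+G(d,p)//B3LYP-D3(BJ)/def2-SVP raises the barrier, counted from the separated molecules, by 8.8 kcal/mol. Outside that comparison, ωB97M-V/def2-TZVP, which benchmarks usually find more accurate, gives this step a barrier of 21.3 kcal/mol and a reaction energy of -29.3 kcal/mol on the same geometries.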